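Start at the reactant end of the path, with the two partners as drawn and nothing taken on trust. One is `[CH2:3]=[N+:4]=[N-:6]`: a chain of three atoms, C3, N4 and N6, with the formal positive charge on N4 and the formal negative charge on N6. The other is `C[C:7](C)=[N:8]CC#N`: C7 carries two methyl groups and is double-bonded to N8, and N8 carries a methylene group that leads on to the cyano group. The step as drawn joins them: `[CH2:3]=[N+:4]=[N-:6].C[C:7](C)=[N:8]CC#N>>C[C:7]1(C)[CH2:3][N:4]=[N:6][N:8]1CC#N`.

The step drawn here, read from left to right, is a 1,3-dipolar cycloaddition of a diazo compound to an imine.

Check the drawing atom by atom. C3 has acquired C7 as a neighbour and N6 has acquired N8, so a ring of five atoms closes: C3, N4, N6, N8 and C7. Two bonds form, C3-C7 and N6-N8. C3-N4 drops to a single bond, and C7-N8 drops to a single bond. The two methyl groups stay on C7, and the chain with the cyano group stays on N8, now a ring atom. The drawing names these bonds; it leaves open how high the path runs and how the two new bonds share out the work.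

A sceptic wants the terms fixed before any number: unless something else is named, an energy here is an electronic energy at B3LYP-D3(BJ)/def2-SVP in the gas phase and a barrier is counted from the complex of the two partners. For the bonds, bond orders are Wiberg bond orders in the IAO basis and charges are IAO charges.

Look at C3 and C7, and at N6 and N8: how far apart do they stand on the climb? Once 25% of the stretch of the path in which the bonds change lies behind, the electronic energy at B3LYP-D3(BJ)/def2-SVP in the gas phase has come to 18.1 kcal/mol above the complex of the two partners; C3-C7 measures 2.22 Å (bond order 0.27), N6-N8 measures 2.39 Å (0.15).

Where, then, does the transition state lie? The transition state comes at 37% of the stretch of the path in which the bonds change.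

And how high is that saddle point? The calculation gives a barrier of 20.6 kcal/mol at B3LYP-D3(BJ)/def2-SVP in the gas phase, in electronic energy, above the complex of the two partners. Beside it stands a barrier of 22.5 kcal/mol at ωB97M-V/def2-TZVP//B3LYP-D3(BJ)/def2-SVP in the gas phase, in electronic energy, above the complex of the two partners.

How far have the two forming bonds got at the transition state? At the transition state the two forming bonds stand, on average, at 37% of their change in bond order; under 40% counts as early and over 60% as late, so it is early; the per cent of the stretch measures something else, the place on the way.

Do C3-C7 and N6-N8 change together, or one after the other? Along the path N6-N8 lags behind C3-C7.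

A verdict alone proves little, so where does each bond reach the midpoint of its change? C3-C7 reaches half of its change at 38% of the stretch of the path in which the bonds change, and N6-N8 reaches half of its change at 60% of that stretch.

The path runs in one stage.

Past the saddle point, what has become of C3-C7 and N6-N8? Once 97% of the stretch of the path in which the bonds change lies behind, the electronic energy at B3LYP-D3(BJ)/def2-SVP in the gas phase has come to 9.8 kcal/mol below the complex of the two partners; C3-C7 measures 1.54 Å (bond order 0.97), N6-N8 measures 1.48 Å (0.99).

The path goes on beyond the point at 97% of that stretch: the energy there is still 8.9 kcal/mol above the minimum at the product end of the path.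

The calculation arrives at a reaction energy of -18.7 kcal/mol at B3LYP-D3(BJ)/def2-SVP in the gas phase, in electronic energy, between the minima at the two ends of the path.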